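The ring of atoms in which the bonds change has to come from the structures, and they stand in the reaction as drawn: `COC(=O)[C:7]#[N+:6][N-:2]C.CC[N:3]=[C:1]=S>>CC[n:3]1[c:7](C(=O)OC)[n:6][n:2](C)[c:1]1=S`. What must be known about that ring? Its members, to begin with, and what each one carries. On the left, N2 bears the methyl group and a formal negative charge, N6 bears the formal positive charge, and C7 bears the ester group. In the second molecule, N3 bears the ethyl group and is doubly bonded to C1, and C1 also holds the sulfur. Two bonds form: C7-N3 and N2-C1. In the product, N2 and N3 are both bonded to C1, and N3 and N6 are both bonded to C7. At the saddle point the reacting atoms C7, N6, N2, C1 and N3 form a ring of five atoms.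

As drawn, from left to right, this step is a 1,3-dipolar cycloaddition of a nitrile imine to an isothiocyanate. This way round at the carbon-nitrogen double bond is one of several ways in which these two partners could add: at either double bond of the isothiocyanate group, and either way round at each; calculation alone does not settle which way such partners take in an experiment.

A sceptic asks next where any energy for this path comes from. The saddle point and the minima on both sides were optimised at B3LYP-D3(BJ)/def2-SVP, and each other level named here is a single point on those geometries. Two questions stay open. How high is the barrier on this path, and how far does that number differ from level to level? What follows is electronic energy at B3LYP-D3(BJ)/def2-SVP in the gas phase, with each barrier counted from the separated molecules, wherever nothing else is named.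

The starting figure belongs to the level of the geometries: the calculation arrives at a 9.1 kcal/mol barrier above the separated molecules, in electronic energy at B3LYP-D3(BJ)/def2-SVP in the gas phase. For the two sides of the step it has a reaction energy of -83.8 kcal/mol between the separate, relaxed molecules of the two sides, in electronic energy at B3LYP-D3(BJ)/def2-SVP in the gas phase.

Is that figure a property of the path alone, or of the level as well? The test is to take the same structures to another level, and the next one to ask about is B3LYP/def2-SVP. There the saddle point stands at a 17.5 kcal/mol barrier above the separated molecules, in electronic energy at B3LYP/def2-SVP//B3LYP-D3(BJ)/def2-SVP in the gas phase. The two sides of the step come to a reaction energy of -74.1 kcal/mol between the separate, relaxed molecules of the two sides, in electronic energy at B3LYP/def2-SVP//B3LYP-D3(BJ)/def2-SVP in the gas phase. How large is the shift? Set against B3LYP-D3(BJ)/def2-SVP, B3LYP/def2-SVP//B3LYP-D3(BJ)/def2-SVP raises the barrier, counted from the separated molecules, by 8.4 kcal/mol; both barriers are in electronic energy in the gas phase.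

What does another basis set give, with B3LYP/6-31G(d)? The same structures yield a 17.2 kcal/mol barrier above the separated molecules, in electronic energy at B3LYP/6-31G(d)//B3LYP-D3(BJ)/def2-SVP in the gas phase. The balance of the step comes out as a reaction energy of -73.8 kcal/mol between the separate, relaxed molecules of the two sides, in electronic energy at B3LYP/6-31G(d)//B3LYP-D3(BJ)/def2-SVP in the gas phase. Set against B3LYP-D3(BJ)/def2-SVP, B3LYP/6-31G(d)//B3LYP-D3(BJ)/def2-SVP raises the barrier, counted from the separated molecules, by 8.1 kcal/mol; both barriers are in electronic energy in the gas phase.

One level remains to be checked, ωB97X-D/def2-SVP. Its single points give a 13.1 kcal/mol barrier above the separated molecules, in electronic energy at ωB97X-D/def2-SVP//B3LYP-D3(BJ)/def2-SVP in the gas phase. For the two sides they give a reaction energy of -92.8 kcal/mol between the separate, relaxed molecules of the two sides, in electronic energy at ωB97X-D/def2-SVP//B3LYP-D3(BJ)/def2-SVP in the gas phase. And the shift at this last stop? Set against B3LYP-D3(BJ)/def2-SVP, ωB97X-D/def2-SVP//B3LYP-D3(BJ)/def2-SVP raises the barrier, counted from the separated molecules, by 4.0 kcal/mol; both barriers are in electronic energy in the gas phase.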